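Notes on this step, drawn as `C=C/[CH:4]=[N+:7](/C)[O-:5].C[C:1](C)=[CH:2]C(F)(F)F>>C=C[C@@H:4]1[N:7](C)[O:5][C@H:2](C(F)(F)F)[C:1]1(C)C`. C4 carries a vinyl group and a hydrogen, and it is double-bonded to N7. N7 carries a methyl group and O5, with a formal positive charge on N7 and a formal negative charge on O5. C1 carries two methyl groups and is double-bonded to C2, which carries a hydrogen and the trifluoromethyl group.

As drawn, from left to right, this step is a 1,3-dipolar cycloaddition of a nitrone to an alkene.

C4-C1 forms and O5-C2 forms, which closes a product ring of five atoms: C1, C2, O5, N7 and C4. C4-N7 drops to a single bond, and C1-C2 drops to a single bond. The calculated transition state is the exo one.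

The forecaster reasoned that a trisubstituted alkene should be hard to approach. The forecaster expected the two methyl groups on C1 to press against C4 and its vinyl group. The forecaster thought the vinyl group would give up part of its conjugation as C4 pyramidalizes. The forecaster argued that the trifluoromethyl group should help the orbital match, but that the methyl groups on C1 should weaken it. On balance the barrier was expected to lie somewhat above that of a simple terminal alkene.

The forecaster reasoned that trading two pi bonds for two sigma bonds should make the step clearly downhill. The gem-dimethyl group was expected to help the ring close. The quaternary centre and the lost vinyl conjugation were expected to cost some of that.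

Now to the saddle point itself. The setting, unless another is named: electronic energy, ωB97M-V/def2-TZVP//B3LYP-D3(BJ)/def2-SVP, the gas phase, with a barrier measured from the separated molecules. The climb comes out as a 19.3 kcal/mol barrier at ωB97M-V/def2-TZVP//B3LYP-D3(BJ)/def2-SVP in the gas phase, in electronic energy, above the separated molecules. The blind forecast of 20.0 kcal/mol for the barrier in electronic energy above the separated molecules at ωB97M-V/def2-TZVP//B3LYP-D3(BJ)/def2-SVP in the gas phase turned out 0.7 kcal/mol too high, which counts as a hit.

Next, the kind of energy. Zero-point energy is the vibrational energy a molecule keeps even in its lowest state. With that term included, the step has a 20.9 kcal/mol barrier at ωB97M-V/def2-TZVP//B3LYP-D3(BJ)/def2-SVP in the gas phase, in electronic energy with zero-point energy, above the separated molecules. Enthalpy comes next, and the step then has a 20.0 kcal/mol barrier at ωB97M-V/def2-TZVP//B3LYP-D3(BJ)/def2-SVP in the gas phase, in enthalpy, above the separated molecules. In free energy the step shows a 35.6 kcal/mol barrier at ωB97M-V/def2-TZVP//B3LYP-D3(BJ)/def2-SVP in the gas phase, in free energy (harmonic, 1 atm), above the separated molecules. Treating the low modes after Grimme yields a 35.7 kcal/mol barrier at ωB97M-V/def2-TZVP//B3LYP-D3(BJ)/def2-SVP in the gas phase, in free energy (low modes after Grimme, 1 atm), above the separated molecules. Changing the standard state gives a 33.7 kcal/mol barrier at ωB97M-V/def2-TZVP//B3LYP-D3(BJ)/def2-SVP in the gas phase, in free energy (harmonic, 1 M), above the separated molecules and, with the Grimme treatment, a 33.8 kcal/mol barrier at ωB97M-V/def2-TZVP//B3LYP-D3(BJ)/def2-SVP in the gas phase, in free energy (low modes after Grimme, 1 M), above the separated molecules.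

So far every count starts from the separated molecules. The other starting point is the complex of the two partners, the minimum at the reactant end of the path. From that complex the step has a 25.0 kcal/mol barrier at ωB97M-V/def2-TZVP//B3LYP-D3(BJ)/def2-SVP in the gas phase, in electronic energy, above the complex of the two partners. In free energy the same start gives a 30.3 kcal/mol barrier at ωB97M-V/def2-TZVP//B3LYP-D3(BJ)/def2-SVP in the gas phase, in free energy (harmonic, 1 M), above the complex of the two partners.

Last, where the step leads. The step ends with a -8.3 kcal/mol reaction energy at B3LYP-D3(BJ)/def2-SVP in the gas phase, in electronic energy, between the minima at the two ends of the path. The calculation also gives a -17.0 kcal/mol reaction energy at ωB97M-V/def2-TZVP//B3LYP-D3(BJ)/def2-SVP in the gas phase, in electronic energy, between the minima at the two ends of the path. It further shows a -27.9 kcal/mol reaction energy at ωB97M-V/def2-TZVP//B3LYP-D3(BJ)/def2-SVP in the gas phase, in electronic energy, between the separate, relaxed molecules of the two sides. The blind forecast of -21.0 kcal/mol for the reaction energy in electronic energy between the separate, relaxed molecules of the two sides at ωB97M-V/def2-TZVP//B3LYP-D3(BJ)/def2-SVP in the gas phase turned out 6.9 kcal/mol too high.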